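I start with what is drawn. The nitro member is `CC/[CH:3]=[CH:8]/[C:6](C)=[CH2:2].O=[N+]([O-])[CH:9]=[CH2:5]>>CC[C@@H:3]1[CH:8]=[C:6](C)[CH2:2][CH2:5][C@@H:9]1[N+](=O)[O-]`. C2 is a methylene end of the diene. C3, the other end, carries the ethyl group. C6 carries a methyl group. On the partner, C5 is a methylene end and C9 carries the nitro group. The formyl member is `CC/[CH:3]=[CH:8]/[C:6](C)=[CH2:2].O=C[CH:9]=[CH2:5]>>CC[C@@H:3]1[CH:8]=[C:6](C)[CH2:2][CH2:5][C@@H:9]1C=O`. I compare the two drawings and find one change: the group on C9. That group sits directly on a reacting atom, one that gains a bond. Now I commit to the bonds. C2-C5 and C3-C9 are the two new bonds. C6-C8 rises to a double bond. C2-C6, C8-C3 and C5-C9 each drop to a single bond. The product ring, as drawn, holds six atoms.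

The forecaster reasoned that the nitro group was the stronger acceptor of the two. It reasoned that the nitro group would pull more charge out of C5-C9. The formyl group should activate too, but the forecaster judged it the milder acceptor. The forecaster expected the nitro member to have the lower barrier. It guessed a size for that margin as well.

Unless the sentence names something else, read every energy as electronic energy at ωB97M-V/def2-TZVP on geometries from B3LYP-D3(BJ)/def2-SVP in the gas phase and every barrier as measured from the separated molecules. The blind forecast that the nitro member would have the lower barrier holds: the barrier in electronic energy above the separated molecules at ωB97M-V/def2-TZVP//B3LYP-D3(BJ)/def2-SVP in the gas phase for the formyl member, 15.0 kcal/mol, is higher than that for the nitro member, 12.6 kcal/mol. On the size of that margin, the blind forecast of 3.0 kcal/mol for the gap by which the nitro member would lie below the other, both barriers taken in electronic energy above the separated molecules at ωB97M-V/def2-TZVP//B3LYP-D3(BJ)/def2-SVP in the gas phase, came out 0.6 kcal/mol too large, which counts as a hit. I write down the effect of the swap at C9 once: the barrier in electronic energy above the separated molecules at ωB97M-V/def2-TZVP//B3LYP-D3(BJ)/def2-SVP in the gas phase of the nitro member lies 2.4 kcal/mol below that of the formyl member.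

Next I open each transition state. Charges are IAO charges and bond orders are Wiberg bond orders in the IAO basis, at B3LYP-D3(BJ)/def2-SVP. The transition state is early in both members. The changed group sits on C9. The bond to ask about next is C3-C9, and its partner is C2-C5. I begin with the nitro member: at the transition state of the nitro member, C3-C9 is less advanced than C2-C5. Then the formyl member: at the transition state of the formyl member, C2-C5 is further along than C3-C9. What else can I set side by side? The two members are about the same in the share of its change in bond order that C2-C5 has made, the share of its change in bond order that C3-C9 has made, the charge on C2, the charge on C3 and the charge on C5, all at the transition state. That leaves C9 itself, the atom with the changed group. At C9, the charge on C9 at the transition state of the formyl member, -0.22 e, is more negative than that at the transition state of the nitro member, -0.14 e.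

Where does the step end? The reaction energy in electronic energy between the separate, relaxed molecules of the two sides at ωB97M-V/def2-TZVP//B3LYP-D3(BJ)/def2-SVP in the gas phase for the formyl member, -43.6 kcal/mol, is higher than that for the nitro member, -49.1 kcal/mol. One more pair remains, the barriers again: the barrier in electronic energy above the separated molecules at B3LYP-D3(BJ)/def2-SVP in the gas phase for the formyl member, 7.3 kcal/mol, is higher than that for the nitro member, 3.8 kcal/mol.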